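`CC(=O)C[C@:7]1([Br:8])[N:2]=[N:1]1`

Which bonds have to be made and broken? Read C7-N2 and C7-N1 off the reaction as drawn: `CC(=O)C[C@:7]1([Br:8])[N:2]=[N:1]1>>CC(=O)C[C:7][Br:8].[N:2]#[N:1]`. The step drawn here, read from left to right, is a loss of dinitrogen from a diazirine to a carbene. What do you find on the left? The reactant `CC(=O)C[C:7]1([Br:8])[N:2]=[N:1]1` is a single molecule with a three-membered ring. Both ring nitrogens, N1 and N2, are bound to C7, and N2-N1 is drawn as a double bond. And on the right? Two molecules stand there. C7-N2 and C7-N1 both break, and no bond forms between atoms that were apart. In the carbene `CC(=O)C[C:7][Br:8]`, C7 stands in no ring and has two neighbours. The other product, dinitrogen `[N:2]#[N:1]`, is made of N1 and N2 alone, and N2-N1 is drawn there as a triple bond. What else sits at C7, you may ask? Br8 is attached to it, along with a methylene group that leads to a ketone carbonyl bearing a methyl group. Energies, geometries and harmonic frequencies alike come from B3LYP-D3(BJ)/def2-SVP, gas phase; throughout this class one molecule becomes two; a reaction energy here is the product side's energy less the reactant side's, taken between the separate, relaxed molecules of the two sides. This step's reaction energy is 13.6 kcal/mol in electronic energy and 9.5 kcal/mol with zero-point energy: a correction of -4.1 kcal/mol. Zero-point energy is what vibrations hold even at absolute zero; one molecule ends as two, so some vibrations have turned into free motion, and the product side holds less zero-point energy. Across all classes, over 8,144 computed steps in which one molecule becomes two (none larger than 24 non-hydrogen atoms), the correction has a median of -3.8 kcal/mol, and four in five lie between -5.0 kcal/mol and -2.4 kcal/mol; where no class is known, take 3.8 kcal/mol off the electronic reaction energy and keep a margin of 1.4 kcal/mol. For the 107 steps counted in this class alone the correction has a median of -4.1 kcal/mol and spans -4.4 kcal/mol to -3.2 kcal/mol in four cases of five; this step lies inside that range. For a further step of the class: take 4.1 kcal/mol off its electronic reaction energy to obtain the one with zero-point energy; margin 0.9 kcal/mol, that range's farthest reach from its median; both margins are on the correction between the two kinds of energy, neither on the level's own error. The coarser rule, worked on this step, gives 9.8 kcal/mol where the calculation has 9.5 kcal/mol: 0.3 kcal/mol apart, inside the coarser rule's margin of 1.4 kcal/mol. The class's rule on this step: 13.6 kcal/mol less 4.1 kcal/mol gives 9.5 kcal/mol, which is the computed value to the tenth; here the class's rule comes nearer.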